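`N[C:7]1=[C:1](N)[CH2:8][NH:4][NH:2]1`

The bonds that break both lie in one ring of five atoms: C7, C1, C8, N4 and N2. In the reactant `N[C:7]1=[C:1](N)[CH2:8][NH:4][NH:2]1` these atoms are joined in a closed loop. C7 is double-bonded to C1, C1 is bonded to the methylene carbon C8, C8 to N4, N4 to N2, and N2 closes the loop back to C7. C7 and C1 each carry an amino group outside the ring.

What has to happen to this ring? The whole reaction is `N[C:7]1=[C:1](N)[CH2:8][NH:4][NH:2]1>>[H]/[N:2]=[NH+:4]/[CH2-:8].N[C-:1]=[C:7]=[NH2+]`. Two fragments come out of one molecule, so the ring must open in two places. C8-C1 breaks, and N2-C7 breaks. One fragment, `[H]/[N:2]=[NH+:4]/[CH2-:8]`, keeps the chain of C8, N4 and N2. The other fragment, `N[C-:1]=[C:7]=[NH2+]`, keeps C7 and C1 with their two nitrogen substituents. In the drawing, N2-N4 rises to a double bond, and so does the bond from C7 to its amino nitrogen.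

Several things are open. How long are the two breaking bonds at a given place on the path, and what does it cost to bring them there? Where on the path does the transition state lie? Do the bond changes come in one stage or in several? How high is the barrier?

Two conventions are needed for what comes next. For the bonds, charges are IAO charges and bond orders are Wiberg bond orders in the IAO basis. For the energies, energies are given in electronic energy at B3LYP-D3(BJ)/def2-SVP in the gas phase, unless something else is named, and a barrier is counted from the minimum at the reactant end of the path.

The place to look on the way out of the reactant is the pair of ring bonds that must open, with their lengths and bond orders set beside the energy. The computed path shows that at 24% of the stretch of the path in which the bonds change the electronic energy at B3LYP-D3(BJ)/def2-SVP in the gas phase is 38.1 kcal/mol above the minimum at the reactant end of the path, with C8-C1 at 1.73 Å (bond order 0.87), N2-C7 at 1.88 Å (0.74).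

How are the bond changes spread over the path? In the calculation, along the path the bonds change in one stage. For each of the two breaking bonds the midpoint of its change can be located. N2-C7 reaches half of its change at 47% of the stretch of the path in which the bonds change, and C8-C1 reaches half of its change at 54% of that stretch.

Where is the top of the path? According to the calculation, the transition state lies at 70% of that stretch. What does this mean for the bonds there? Judged by how far the bond changes have come, the transition state is late. And how do the two breaking bonds stand relative to each other at that place? The bond orders say that at the transition state, N2-C7 and C8-C1 are about equally far along.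

The next thing to look at is the same pair of ring bonds again, with their lengths, their bond orders and the energy. The path continues, and at 76% of the stretch of the path in which the bonds change the electronic energy at B3LYP-D3(BJ)/def2-SVP in the gas phase is 75.2 kcal/mol above the minimum at the reactant end of the path, with C8-C1 at 2.39 Å (bond order 0.20), N2-C7 at 2.44 Å (0.18).

How high is the barrier for opening the ring in this way? The path's own top gives a 75.6 kcal/mol barrier in electronic energy above the minimum at the reactant end of the path at B3LYP-D3(BJ)/def2-SVP in the gas phase. On the same geometries, the second level yields an 83.5 kcal/mol barrier in electronic energy above the minimum at the reactant end of the path at ωB97M-V/def2-TZVP//B3LYP-D3(BJ)/def2-SVP in the gas phase.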